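`[CH:8]#[N+:1][NH-:9].CC/[CH:3]=[CH:5]/[N+](=O)[O-]`

Five atoms carry every change in this step: C8, N1 and N9 of `[CH:8]#[N+:1][NH-:9]`, and C3 and C5 of `CC/[CH:3]=[CH:5]/[N+](=O)[O-]`. At the saddle point these reacting atoms form a ring of five.

What do the drawn structures ask for? C8-C3 forms and N9-C5 forms. C8-N1, drawn triple in the three-atom partner, drops to a double bond. C3-C5, the double bond that bears the ethyl group at one end and the nitro group at the other, drops to a single bond. The result is `CC[C@@H:3]1[CH:8]=[N:1][NH:9][C@H:5]1[N+](=O)[O-]`, with the ethyl group still on C3 and the nitro group still on C5.

Where do the geometries come from? The saddle point and the minima on both sides were optimised at B3LYP-D3(BJ)/def2-SVP in the gas phase. Each of the other levels is a single point on those structures.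

How high is the climb to the saddle point, and how does its size depend on the level named with it? A convention comes before any value: energies are given in electronic energy at B3LYP-D3(BJ)/def2-SVP in the gas phase, unless something else is named, and a barrier is counted from the separated molecules. The geometry's own level yields a barrier in electronic energy above the separated molecules at B3LYP-D3(BJ)/def2-SVP in the gas phase that comes to 0.9 kcal/mol.

What do the two levels that share a name but differ in basis set return? One calculation finds a barrier in electronic energy above the separated molecules at M06-2X/6-31G(d)//B3LYP-D3(BJ)/def2-SVP in the gas phase that comes to 1.2 kcal/mol. Its companion has a barrier in electronic energy above the separated molecules at M06-2X/6-311+G(d,p)//B3LYP-D3(BJ)/def2-SVP in the gas phase that comes to 2.6 kcal/mol.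

And the two remaining levels? One of them puts forward a barrier in electronic energy above the separated molecules at PBE0-D3(BJ)/def2-TZVP//B3LYP-D3(BJ)/def2-SVP in the gas phase that comes to 2.1 kcal/mol. For the other, the result is a barrier in electronic energy above the separated molecules at ωB97X-D/def2-TZVP//B3LYP-D3(BJ)/def2-SVP in the gas phase that comes to 6.1 kcal/mol.

What does the ring closure release? The optimisation level has a reaction energy of -65.3 kcal/mol in electronic energy between the separate, relaxed molecules of the two sides at B3LYP-D3(BJ)/def2-SVP in the gas phase. Then come a reaction energy of -74.7 kcal/mol in electronic energy between the separate, relaxed molecules of the two sides at M06-2X/6-31G(d)//B3LYP-D3(BJ)/def2-SVP in the gas phase and a reaction energy of -70.9 kcal/mol in electronic energy between the separate, relaxed molecules of the two sides at M06-2X/6-311+G(d,p)//B3LYP-D3(BJ)/def2-SVP in the gas phase. The list closes with a reaction energy of -68.9 kcal/mol in electronic energy between the separate, relaxed molecules of the two sides at PBE0-D3(BJ)/def2-TZVP//B3LYP-D3(BJ)/def2-SVP in the gas phase and a reaction energy of -67.5 kcal/mol in electronic energy between the separate, relaxed molecules of the two sides at ωB97X-D/def2-TZVP//B3LYP-D3(BJ)/def2-SVP in the gas phase.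

How does each barrier stand against that of the geometry's own level? Set against B3LYP-D3(BJ)/def2-SVP, M06-2X/6-31G(d)//B3LYP-D3(BJ)/def2-SVP moves the barrier, counted from the separated molecules, by 0.3 kcal/mol, which counts as about the same, both in electronic energy in the gas phase. Set against B3LYP-D3(BJ)/def2-SVP, M06-2X/6-311+G(d,p)//B3LYP-D3(BJ)/def2-SVP raises the barrier, counted from the separated molecules, by 1.7 kcal/mol, both in electronic energy in the gas phase. Set against B3LYP-D3(BJ)/def2-SVP, PBE0-D3(BJ)/def2-TZVP//B3LYP-D3(BJ)/def2-SVP raises the barrier, counted from the separated molecules, by 1.2 kcal/mol, both in electronic energy in the gas phase. Set against B3LYP-D3(BJ)/def2-SVP, ωB97X-D/def2-TZVP//B3LYP-D3(BJ)/def2-SVP raises the barrier, counted from the separated molecules, by 5.3 kcal/mol, both in electronic energy in the gas phase.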